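The carbons whose bonds change carry their atom labels in the drawn reaction: `CC[C@@H:6]1O[CH2:9][CH:4]=[CH:2]1>>CC[c:6]1o[cH:9][cH:4][cH:2]1.[H][H]`. As drawn, from left to right, this step is a loss of dihydrogen from a five-membered ring (a 1,4-elimination across the ring). What is the reactant? It is an ethyl-substituted dihydrofuran, a five-membered ring of C6, the ring oxygen, C9, C4 and C2, with its one double bond between C2 and C4. Which atoms give up hydrogen? The two ring carbons bonded to the oxygen, C6 and C9. C6 carries the ethyl group, the ring oxygen, C2 and one hydrogen, H6. C9 is a methylene carbon: it carries H9, a second hydrogen, the ring oxygen and C4. You take H6 from C6 and H9 from C9, so H6-C6 breaks and C9-H9 breaks. Where do those two hydrogens go? They join each other: the new bond H6-H9 forms, and this molecule of dihydrogen is the second product. Now look at the ring bonds, where C2 and C4 each carry one hydrogen and keep it. What becomes of the double bond that you started with? C2-C4 drops to a single bond. C6-C2 rises to a double bond, and C4-C9 rises to a double bond. The ring oxygen stays bonded to C6 and C9 throughout. What you have now is a furan ring, with two double bonds in place of one; C6 bears the ethyl group and no hydrogen, and C9 bears one hydrogen. Electronic energies in the gas phase, barriers from the reactant at its lowest located minimum; both levels on geometries from B3LYP-D3(BJ)/def2-SVP. 50.1 kcal/mol at B3LYP-D3(BJ)/def2-SVP, 53.0 kcal/mol at ωB97M-V/def2-TZVP: this step's barrier moves by +2.9 kcal/mol between the two. Its class, 149 steps computed alike, has a median of +2.8 kcal/mol for that change, with eight of ten from +2.2 kcal/mol to +3.6 kcal/mol: this step lies inside that span. What to allow for on a next step of this class computed alike: 0.8 kcal/mol around the barrier at B3LYP-D3(BJ)/def2-SVP with the class's median added, as in eight of ten or more of these steps. On this step itself 50.1 kcal/mol with the median added gives 52.9 kcal/mol, 0.1 kcal/mol from the 53.0 kcal/mol at ωB97M-V/def2-TZVP: within that allowance.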